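On seeing the two structures, the forecaster thought of a rearrangement. The drawing is this: `N=[C:8](N)[NH2:6].C/[N:5]=[CH:2]\C>>[H]/N=[C:8](\N)[CH:2](C)[N:5](C)[NH2:6]`. Partner A is `N=[C:8](N)[NH2:6]`, which bears N6 and C8, and partner B is `C/[CH:2]=[N:5]\C`, which bears C2 and N5. In partner A, C8 carries three nitrogens, and N6 is one of them. In partner B, C2 and N5 share a double bond, C2 carries a methyl group and a hydrogen, and N5 carries a methyl group. C2-C8 forms and N5-N6 forms, while C8-N6 breaks and C2-N5 drops to a single bond. The reacting atoms C8, N6, N5 and C2 make a ring of four atoms at the transition state. In the product C8 holds two nitrogens and C2, and N5 holds C2, its methyl group and N6.

The forecaster reasoned that the two amino lone pairs would hold C8 firmly, and that making it tetrahedral would spend that stabilisation. It reasoned that the departing amino group would be a poor leaving group with no charge relief. The forecaster thought a nitrogen-nitrogen single bond would be weaker than the carbon-nitrogen bond given up. It concluded that the step should end uphill, and that the transition state should therefore look like the product. A cyclic arrangement of four atoms should add to the cost. The forecaster pictured C8-N6 as already stretched and N5-N6 as already fairly short. The forecaster guessed one figure for the barrier above the complex and one for each of those two lengths, and it judged the transition state to be late.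

Now for the calculated structures, beginning with the bond that has to break. The path opens with a C8-N6 distance of 1.39 Å at the reactant end of the path. The optimised transition state has a C8-N6 distance of 1.51 Å at the transition state. The forecast of 1.95 Å for C8-N6 came out 0.44 Å too long.

On the nitrogen side, the same structure carries an N5-N6 distance of 1.91 Å. The forecast of 1.85 Å for N5-N6 came out 0.06 Å too short, which counts as a hit. For scale, the path finishes with an N5-N6 distance of 1.42 Å at the product end of the path. For C2-C8 the pair of values is a C2-C8 distance of 1.70 Å at the transition state and a C2-C8 distance of 1.54 Å at the product end of the path.

Lengths give the shape, and a chemist also wants to know how much bonding is there. The bond orders are of Wiberg's kind, in the IAO basis and the charges are IAO charges, at B3LYP-D3(BJ)/def2-SVP. The transition state carries a C2-C8 bond order of 0.70 at the transition state, an N5-N6 bond order of 0.53 and a C8-N6 bond order of 0.86. The old double bond stands at a C2-N5 bond order of 1.11. Bond by bond, C2-C8 has made 74% of its change in bond order, N5-N6 has made 51% of its change in bond order, and C8-N6 has made 23% of its change in bond order. The three forming and breaking bonds have made 49% of their change in bond order on average. The blind forecast that the transition state would be late does not hold: the saddle point is central. The path runs in two stages through a single transition state, with no minimum between them.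

The two carbons are worth a look for charge. The path shows a charge of 0.36 e on C8 at the reactant end of the path and then a charge of 0.33 e on C8 at the transition state. At the other carbon it shows a charge of 0.05 e on C2 at the reactant end of the path and then a charge of -0.08 e on C2 at the transition state.

An orbital look at the separate molecules comes next: the gap from the HOMO of partner A to the LUMO of partner B at B3LYP-D3(BJ)/def2-SVP, 6.1 eV, is smaller than the gap from the HOMO of partner B to the LUMO of partner A at B3LYP-D3(BJ)/def2-SVP, 7.6 eV.

That leaves the price of the step. Unless something else is named, an energy here is an electronic energy at ωB97M-V/def2-TZVP on geometries from B3LYP-D3(BJ)/def2-SVP in the gas phase, and a barrier is counted from the complex of the two partners. Between its two ends the step carries a reaction energy in electronic energy between the minima at the two ends of the path at ωB97M-V/def2-TZVP//B3LYP-D3(BJ)/def2-SVP in the gas phase that comes to 15.0 kcal/mol. Each molecule has to be bent out of its own shape to reach the transition state, and the electronic distortion energy of partner B at B3LYP-D3(BJ)/def2-SVP in the gas phase, 27.3 kcal/mol, is smaller than that of partner A, 50.7 kcal/mol. The 50.7 kcal/mol of electronic energy to distort partner A, the 27.3 kcal/mol of electronic energy to distort partner B and the electronic interaction energy of 0.2 kcal/mol between them add up to the barrier of 78.2 kcal/mol in electronic energy above the separated molecules at B3LYP-D3(BJ)/def2-SVP in the gas phase. In the calculation the climb for this step comes out as a barrier of 92.1 kcal/mol in electronic energy above the complex of the two partners at ωB97M-V/def2-TZVP//B3LYP-D3(BJ)/def2-SVP in the gas phase. The blind forecast of 45.0 kcal/mol for the barrier in electronic energy above the complex of the two partners at ωB97M-V/def2-TZVP//B3LYP-D3(BJ)/def2-SVP in the gas phase came out 47.1 kcal/mol too low.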